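`C[C@H:8](c1cccnc1)/[CH:5]=[CH:7]\[CH:6]=[CH2:4]`

The bond to be made is H8-C4 and the bond to be broken is H8-C8, with both carbons labelled in the reaction as drawn: `C[C@H:8](c1cccnc1)/[CH:5]=[CH:7]\[CH:6]=[CH2:4]>>C/[C:8](c1cccnc1)=[CH:5]/[CH:7]=[CH:6]\[CH3:4]`. As drawn, from left to right, this step is a [1,5]-sigmatropic hydrogen shift.

The reactant is an open-chain conjugated diene joined to a pyridine ring through one saturated carbon. That carbon, C8, bears four different groups: the hydrogen H8, a methyl group, the pyridine ring, attached at a ring carbon meta to the nitrogen, and the chain carbon C5. The chain runs from C5 through C7 and C6 to C4, with double bonds at C5-C7 and C6-C4 and a single bond at C7-C6. C5, C7 and C6 each bear one hydrogen, and C4 is the methylene end of the chain, with two hydrogens. Across the C5-C7 double bond, C8 and C6 stand cis as drawn. H8 has to pass from C8 at one end of this stretch of five carbons to C4 at the other. Along the stretch, C8-C5 rises to a double bond, C7-C6 rises to a double bond, C5-C7 drops to a single bond and C6-C4 drops to a single bond. In the product, C4 is a methyl group that carries the former H8, and C8 bears the methyl group, the pyridine ring and its new double bond to C5, and is a stereocentre no longer. As drawn, the pyridine ring stands cis to C7 across C8-C5, and C5 stands cis to C4 across C7-C6.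

Gas phase, electronic energies, barriers from the reactant at its lowest located minimum; the geometries come from B3LYP-D3(BJ)/def2-SVP. -2.9 kcal/mol: by so much this step's barrier moves from B3LYP/def2-SVP, 36.2 kcal/mol, to B3LYP-D3(BJ)/def2-SVP, 33.3 kcal/mol. The 502 steps of its class computed alike show -1.2 kcal/mol in the median for that change, eight of ten between -2.9 kcal/mol and +0.6 kcal/mol: this step lies at the lower edge of that span. In eight of ten or more of these steps the class's median, added to the barrier at B3LYP/def2-SVP, gave the barrier at B3LYP-D3(BJ)/def2-SVP to within 1.8 kcal/mol: on a next step of the class computed alike allow for that much. Held against this step: the sum, 35.0 kcal/mol, lies 1.7 kcal/mol from the barrier at B3LYP-D3(BJ)/def2-SVP, 33.3 kcal/mol: inside the allowance.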